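The reaction `CC(=O)OC[N+:1]([CH-:4][CH:6]=[CH2:5])=[CH2:8]>>CC(=O)OC[N:1]1[CH:4]=[CH:6][CH2:5][CH2:8]1` starts from a nitrogen, N1, that carries three carbon groups as drawn: an acetoxymethyl group, whose methylene links N1 to the acetate oxygen; a terminal methylene C8, joined to N1 by a double bond; and the methine carbon C4, joined to N1 by a single bond. The step drawn here, read from left to right, is a 1,5-electrocyclisation of a C-vinyl azomethine ylide. N1 bears the formal positive charge and C4 the formal negative charge, and the molecule as a whole is neutral. C4 carries one hydrogen and is bonded to C6, which also bears one hydrogen and is joined by a double bond to the terminal methylene C5. The chain C8, N1, C4, C6, C5 runs through five atoms, with a methylene carbon at each end, and neither end bears any group beyond its two hydrogens. The acetoxymethyl group stands on N1, the second atom of that chain, and none of its own bonds is among those that change. Of the four bonds that change, one is new: the C8-C5 bond forms and joins the two ends of the chain. The C6-C5 bond drops to a single bond, and the C4-C6 bond rises to a double bond. The N1-C8 bond drops to a single bond. Both formal charges are gone in the product `CC(=O)OC[N:1]1[CH:4]=[CH:6][CH2:5][CH2:8]1`, which holds a new five-membered ring of one nitrogen and four carbons; C4 and C6 share the ring's double bond, and C5 and C8 are ring methylenes. Both barriers are electronic energies in the gas phase, counted from the reactant at its lowest located minimum, on geometries from B3LYP-D3(BJ)/def2-SVP. This step's barrier is 9.7 kcal/mol at M06-2X/def2-TZVP and 8.1 kcal/mol at ωB97M-V/def2-TZVP: it moves by -1.6 kcal/mol. Over 93 steps of the class, computed alike, that change has a median of -1.6 kcal/mol; its middle eight tenths run from -2.4 kcal/mol to -1.4 kcal/mol: this step lies inside that span. For a next step of this class computed alike: add the class's median to the barrier at M06-2X/def2-TZVP and allow for 0.8 kcal/mol: in eight of ten or more of these steps the sum lay that near the barrier at ωB97M-V/def2-TZVP. For this step the sum is 8.1 kcal/mol and the barrier at ωB97M-V/def2-TZVP 8.1 kcal/mol: 0.0 kcal/mol apart, within the allowance; without the median added the miss is 1.6 kcal/mol; this step is itself among the 93 steps counted.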